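`FC(F)(F)c1ccc(/[CH:3]=[CH:6]/[CH2:9][SiH3:8])cc1`

We begin with the one thing we change: the group on C3. In one structure that group is 4-(trifluoromethyl)phenyl, in the other difluoromethyl, and the rest of the drawing stays as it is. Here are the two reactions side by side on the board: `FC(F)(F)c1ccc(/[CH:3]=[CH:6]/[CH2:9][SiH3:8])cc1>>FC(F)(F)c1ccc([C@@H:3]([CH:6]=[CH2:9])[SiH3:8])cc1` for the 4-(trifluoromethyl)phenyl member and `FC(F)/[CH:3]=[CH:6]/[CH2:9][SiH3:8]>>FC(F)[C@@H:3]([CH:6]=[CH2:9])[SiH3:8]` for the difluoromethyl member.

Let us read them across the arrow. In both, the silyl group starts on the methylene carbon C9, with C3 and C6 joined by a double bond, and it ends on C3. Si8-C3 forms and Si8-C9 breaks; C6-C3 drops to a single bond and C9-C6 rises to a double bond. The group we vary sits directly on C3, an atom that gains a bond. C9, the atom whose bond to silicon breaks, stands at the other end of the three-carbon chain.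

That leaves us with three questions. What does this swap do to the barrier? What happens at C3 itself, where the new bond forms? And what happens at C9, at the other end of the chain?

Before we write an energy on the board, the level is ωB97M-V/def2-TZVP//B3LYP-D3(BJ)/def2-SVP in the gas phase and the energies are given in electronic energy, unless something else is named; a barrier is counted from the reactant at its lowest located minimum. Now the barrier: in the calculation, from the 4-(trifluoromethyl)phenyl member to the difluoromethyl member the barrier in electronic energy above the reactant at its lowest located minimum at ωB97M-V/def2-TZVP//B3LYP-D3(BJ)/def2-SVP in the gas phase goes up by 1.2 kcal/mol, from 46.8 kcal/mol to 48.0 kcal/mol.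

Next we turn to the two transition states, one bond at a time. For any talk of how far a bond has come, by bond order is meant the Wiberg bond order in the IAO basis, at B3LYP-D3(BJ)/def2-SVP. We take the carbon that carries the change and ask about Si8-C3. Here the calculation finds that the two members are about the same in the Si8-C3 distance and the mean share of their change in bond order that the two forming and breaking bonds have made, all at the transition state.

Now we walk along the chain to C9. How long is the breaking bond in each structure? Si8-C9 at the transition state of the difluoromethyl member, 2.33 Å, is shorter than that bond at the transition state of the 4-(trifluoromethyl)phenyl member, 2.43 Å.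

Let us put the two silicon-carbon distances of each member next to each other. In the optimised structures, Si8-C9 at the transition state of the 4-(trifluoromethyl)phenyl member, 2.43 Å, is longer than Si8-C3, 2.35 Å, while Si8-C3 at the transition state of the difluoromethyl member, 2.33 Å, and Si8-C9, 2.33 Å, are about the same.

Which of the two bonds has come further in each member? At the transition state of the 4-(trifluoromethyl)phenyl member, Si8-C3 is less advanced than Si8-C9. Likewise, at the transition state of the difluoromethyl member, Si8-C3 is less advanced than Si8-C9.

How evenly do the bonds change? The 4-(trifluoromethyl)phenyl member shows a synchronicity of 0.49 at the transition state of the 4-(trifluoromethyl)phenyl member, and the difluoromethyl member shows a synchronicity of 0.54 at the transition state of the difluoromethyl member.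

Where on the path do these structures stand? Computed along the path, the transition state is central in both members.

And where does the step end? On the product side, the reaction energy in electronic energy between the separate, relaxed molecules of the two sides at ωB97M-V/def2-TZVP//B3LYP-D3(BJ)/def2-SVP in the gas phase for the difluoromethyl member, 1.6 kcal/mol, is lower than that for the 4-(trifluoromethyl)phenyl member, 4.5 kcal/mol.

We come back to the board with one last question. And the barrier beside the Si8-C9 distance at the transition state?

In this pair the lower barrier in electronic energy above the reactant at its lowest located minimum at ωB97M-V/def2-TZVP//B3LYP-D3(BJ)/def2-SVP in the gas phase goes with the longer Si8-C9 distance at the transition state.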